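In `COC(=O)[C:8](C#N)=[N+:7]=[N-:9]` the carbon C8 carries a methyl ester group and a cyano group and is joined to N7, which bears the formal positive charge; the terminal N9 bears the formal negative charge. In `C[C:3]#[C:1]CO` the triple bond lies between C3, which holds a methyl group, and C1, which holds a hydroxymethyl group. The product `COC(=O)[C@:8]1(C#N)[N:7]=[N:9][C:1](CO)=[C:3]1C` contains a five-membered ring as drawn. To reach it, two bonds form: C8-C3 closes at the carbon end of the diazo unit, and N9-C1 closes at its nitrogen end. In the same step C8-N7 drops to a single bond and C3-C1 drops to a double bond. C8 becomes a stereocentre with four different neighbours, and the methyl group on C3 ends up next to it, while the hydroxymethyl group on C1 ends up next to N9. At the saddle point the reacting atoms form a ring of five atoms, with the ester carbonyl group s-trans to the C8-N7 bond. How high is the barrier of this ring closure, and how much energy does the step set free? A convention is needed before any number: barriers are counted from the separated molecules; unless something else is named they are given in electronic energy, in the gas phase, at B3LYP-D3(BJ)/def2-SVP. On the geometry's own level the optimised structures yield a barrier in electronic energy above the separated molecules at B3LYP-D3(BJ)/def2-SVP in the gas phase that comes to 14.7 kcal/mol. The product side is described by a reaction energy in electronic energy between the separate, relaxed molecules of the two sides at B3LYP-D3(BJ)/def2-SVP in the gas phase that comes to -42.2 kcal/mol. What do the other levels say when the saddle point and the minima are kept as optimised and only single points are taken? With the same functional name and the other basis set, the calculation finds a barrier in electronic energy above the separated molecules at B3LYP-D3(BJ)/def2-TZVP//B3LYP-D3(BJ)/def2-SVP in the gas phase that comes to 18.8 kcal/mol. As for the shift, set against B3LYP-D3(BJ)/def2-SVP, B3LYP-D3(BJ)/def2-TZVP//B3LYP-D3(BJ)/def2-SVP raises the barrier, counted from the separated molecules, by 4.1 kcal/mol, both in electronic energy in the gas phase. Its companion is a reaction energy in electronic energy between the separate, relaxed molecules of the two sides at B3LYP-D3(BJ)/def2-TZVP//B3LYP-D3(BJ)/def2-SVP in the gas phase that comes to -35.5 kcal/mol. The next single point returns a barrier in electronic energy above the separated molecules at M06-2X/def2-TZVP//B3LYP-D3(BJ)/def2-SVP in the gas phase that comes to 23.6 kcal/mol. Here set against B3LYP-D3(BJ)/def2-SVP, M06-2X/def2-TZVP//B3LYP-D3(BJ)/def2-SVP raises the barrier, counted from the separated molecules, by 8.9 kcal/mol, both in electronic energy in the gas phase. Alongside it stands a reaction energy in electronic energy between the separate, relaxed molecules of the two sides at M06-2X/def2-TZVP//B3LYP-D3(BJ)/def2-SVP in the gas phase that comes to -37.6 kcal/mol. The remaining single point has a barrier in electronic energy above the separated molecules at ωB97X-D/6-311+G(d,p)//B3LYP-D3(BJ)/def2-SVP in the gas phase that comes to 21.7 kcal/mol. For the step as a whole it comes with a reaction energy in electronic energy between the separate, relaxed molecules of the two sides at ωB97X-D/6-311+G(d,p)//B3LYP-D3(BJ)/def2-SVP in the gas phase that comes to -43.5 kcal/mol. Finally, set against B3LYP-D3(BJ)/def2-SVP, ωB97X-D/6-311+G(d,p)//B3LYP-D3(BJ)/def2-SVP raises the barrier, counted from the separated molecules, by 7.1 kcal/mol, both in electronic energy in the gas phase.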